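`OC[C:4](/[CH:5]=[CH:7]\[CH:9]=[CH2:2])=[CH2:1]>>OC[C:4]1=[CH:5][CH:7]=[CH:9][CH2:2][CH2:1]1` and `COC(=O)O[C:4](/[CH:5]=[CH:7]\[CH:9]=[CH2:2])=[CH2:1]>>COC(=O)O[C:4]1=[CH:5][CH:7]=[CH:9][CH2:2][CH2:1]1`.

One class holds both reactions shown: taken from left to right as drawn, either one is a 6 pi electrocyclic ring closure.

One change separates the two structures: the group on C4, a hydroxymethyl group in the hydroxymethyl member and a methoxycarbonyloxy group in the methoxycarbonyloxy member. Left-hand side of each: an open-chain triene, its chain running C1, C4, C5, C7, C9, C2, with a methylene end at C1 and another at C2. Right-hand side of each: a six-membered ring carrying the group, a cyclohexadiene. Now the bonds, for both members at once. C2-C1 forms; this new bond joins the two methylene ends and closes the ring. C4-C1, C7-C5 and C2-C9 each drop to a single bond. C5-C4 and C9-C7 each rise to a double bond. Nothing breaks outright in the drawing. The group sits directly on C4 on both sides, which puts it on an atom whose bonds change. On the left, C4 is the inner end of the C4-C1 double bond. On the right, C4 is double-bonded to C5 within the ring and stands next to C1, an atom of the new bond. The hydroxymethyl group is attached through its carbon, the methoxycarbonyloxy group through an oxygen.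

Reactants and products keep their gas-phase structures, and the solvent model is applied to these in a single-point calculation; either member's reaction energy is a difference between the reactant and the product, each at its lowest located minimum: right-hand side less left-hand side; only the medium changes; the reaction energies stay electronic and at B3LYP-D3(BJ)/def2-SVP; two reaction energies within 1.0 kcal/mol of each other are too close to call; otherwise the more negative one is named as the lower.

For the reaction energy in the gas phase the calculation returns -20.1 kcal/mol for the hydroxymethyl member and -19.2 kcal/mol for the methoxycarbonyloxy member; the two differ by 0.9 kcal/mol: too close to call.

The hydroxymethyl member has a reaction energy of -19.8 kcal/mol in a conductor-like polarizable continuum model of acetonitrile, the methoxycarbonyloxy member one of -18.1 kcal/mol: a difference of 1.7 kcal/mol, and the hydroxymethyl member lies lower.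

Subtracting the hydroxymethyl member's reaction energy from the methoxycarbonyloxy member's gives the energy of a formal exchange: the methoxycarbonyloxy member's reaction forwards, the hydroxymethyl member's backwards.

The hydroxymethyl member's reaction energy shifts by +0.3 kcal/mol between the gas phase and the conductor-like model of acetonitrile; the methoxycarbonyloxy member's shifts by +1.1 kcal/mol: the difference goes from +0.9 kcal/mol to +1.7 kcal/mol, a change of 0.8 kcal/mol.

In this class, where 108 pairs of 88 reactions are counted, by size, reaction energies shift by 0.4 kcal/mol in the median and differences change by 0.2 kcal/mol; eight in ten differences change by no more than 0.6 kcal/mol; for the 81 pairs that can be ranked in the gas phase, the ranking in the conductor-like model of acetonitrile is the same in 73, reversed in none and too close to call in 8; this pair was itself counted.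

Given a further pair from this class, the difference in the conductor-like model of acetonitrile can be put equal to the one in the gas phase, a rule that is off by 0.6 kcal/mol or less eight times out of ten; the ranking is kept in 73 of 81 ranked pairs; for a single reaction energy the median shift is 0.4 kcal/mol, two times the difference's 0.2 kcal/mol or more; the 0.6 kcal/mol reflects how the differences scatter, not how accurate the continuum model is.

For this pair the rule is off by 0.8 kcal/mol, a miss outside the 0.6 kcal/mol that covers eight pairs in ten; and a ranking is possible in the conductor-like model of acetonitrile (the hydroxymethyl member lower) but not in the gas phase.

How often such an estimate holds was counted on some computed cases of the class; for further cases it may hold less often.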